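Begin by reading which groups sit on the reacting atoms in this reaction: `C/[N:8]=[C:3](\C)[O:9][c:7]1cccc(-c2ncco2)c1>>C[N:8]([C:3](C)=[O:9])[c:7]1cccc(-c2ncco2)c1`.

As drawn, from left to right, this step is a Chapman rearrangement.

What sits on N8? A methyl group, and a double bond to C3. What else does C3 carry? A methyl group of its own and a single bond to O9. O9 is in turn bonded to C7, a carbon of a six-membered benzene ring, and that makes the reactant an aryl imidate. Now walk round that ring from C7. At the second ring atom along, in the meta position, stands a five-membered oxazole ring, joined through the carbon that lies between its own oxygen and nitrogen. What are the neighbours of C7 in the benzene ring? Both are ring carbons that carry a hydrogen.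

Which bonds change? C7-O9 breaks and a new bond, C7-N8, forms, so the benzene ring passes from oxygen to nitrogen. O9-C3 rises to a double bond, and C3-N8 drops to a single bond. You can see that all four changes lie among the same four atoms: C3, N8, O9 and C7. The oxazole ring stands as drawn on both sides, and each methyl group stays on its atom.

What is new in the product? It is a tertiary amide: N8 now bears the methyl group, the carbonyl carbon C3 and the benzene ring at C7, and O9 is the carbonyl oxygen, bonded to C3 alone.

Barriers from the reactant at its lowest located minimum, in electronic energy, in the gas phase, on geometries optimised at B3LYP-D3(BJ)/def2-SVP.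

-0.3 kcal/mol: by so much this step's barrier moves from B3LYP-D3(BJ)/def2-SVP, 40.4 kcal/mol, to B3LYP-D3(BJ)/def2-TZVP, 40.1 kcal/mol.

Eight of ten of the 102 steps of its class computed alike show a move between -1.8 kcal/mol and +0.1 kcal/mol, with a median of -0.5 kcal/mol: this step lies inside that span.

Between B3LYP-D3(BJ)/def2-SVP and B3LYP-D3(BJ)/def2-TZVP the class's median move is small, -0.5 kcal/mol: on a next step of this class computed alike it is the allowance that counts: 1.3 kcal/mol around the barrier at B3LYP-D3(BJ)/def2-SVP with the median added, as in eight of ten or more of these steps.

Tried on this step: 39.9 kcal/mol expected, 40.1 kcal/mol found at B3LYP-D3(BJ)/def2-TZVP: off by 0.2 kcal/mol, inside the allowance.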